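`C[N:7]=[N+:4]=[N-:8].CS(=O)(=O)[C:9](C)=[CH2:1]`

The ring of five atoms in which the bonds change at the saddle point runs N7, N4, N8, C9, C1 and back to N7, in the reaction `C[N:7]=[N+:4]=[N-:8].CS(=O)(=O)[C:9](C)=[CH2:1]>>CS(=O)(=O)[C@:9]1(C)[N:8]=[N:4][N:7](C)[CH2:1]1`. As drawn, from left to right, this step is a 1,3-dipolar cycloaddition of an azide to an alkene.

Take the drawing one partner at a time. In the azide, N7 carries the methyl group, N4 is the middle nitrogen and N8 is the end nitrogen. In the alkene, C1 is the methylene end, and C9 carries a methyl group and the methylsulfonyl group. Two bonds form: N7-C1 and N8-C9. As drawn, N7-N4 drops to a single bond, and C1-C9 drops to a single bond.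

The saddle point and the minima on both sides were optimised at B3LYP-D3(BJ)/def2-SVP in the gas phase. Every other level here is a single point on those structures. Anyone planning to make this ring wants one number for the climb, yet a barrier always belongs to a level. How high is it at the level of the geometry? What do the other levels give for this same saddle point? How far does each one stand from the reference?

Unless something else is named, an energy here is an electronic energy at B3LYP-D3(BJ)/def2-SVP in the gas phase and a barrier is counted from the separated molecules. The level of the geometry itself gives a barrier of 9.8 kcal/mol above the separated molecules, in electronic energy at B3LYP-D3(BJ)/def2-SVP in the gas phase. Two of the other levels share one basis set. The first of that pair gives a barrier of 17.7 kcal/mol above the separated molecules, in electronic energy at B3LYP/6-31G(d)//B3LYP-D3(BJ)/def2-SVP in the gas phase. The second gives a barrier of 9.5 kcal/mol above the separated molecules, in electronic energy at B3LYP-D3(BJ)/6-31G(d)//B3LYP-D3(BJ)/def2-SVP in the gas phase. A different functional on the basis set of the reference gives a barrier of 9.7 kcal/mol above the separated molecules, in electronic energy at PBE0-D3(BJ)/def2-SVP//B3LYP-D3(BJ)/def2-SVP in the gas phase. The remaining two levels share another basis set. One of them gives a barrier of 18.2 kcal/mol above the separated molecules, in electronic energy at M06-2X/def2-TZVP//B3LYP-D3(BJ)/def2-SVP in the gas phase. The other gives a barrier of 19.3 kcal/mol above the separated molecules, in electronic energy at ωB97X-D/def2-TZVP//B3LYP-D3(BJ)/def2-SVP in the gas phase.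

What about the far end of the step, the ring product set against the two starting molecules? The level of the geometry gives a -33.6 kcal/mol reaction energy between the separate, relaxed molecules of the two sides, in electronic energy at B3LYP-D3(BJ)/def2-SVP in the gas phase. The pair sharing a basis set gives a -26.0 kcal/mol reaction energy between the separate, relaxed molecules of the two sides, in electronic energy at B3LYP/6-31G(d)//B3LYP-D3(BJ)/def2-SVP in the gas phase and a -33.3 kcal/mol reaction energy between the separate, relaxed molecules of the two sides, in electronic energy at B3LYP-D3(BJ)/6-31G(d)//B3LYP-D3(BJ)/def2-SVP in the gas phase. The next level in the same order gives a -41.2 kcal/mol reaction energy between the separate, relaxed molecules of the two sides, in electronic energy at PBE0-D3(BJ)/def2-SVP//B3LYP-D3(BJ)/def2-SVP in the gas phase. The remaining pair gives a -30.0 kcal/mol reaction energy between the separate, relaxed molecules of the two sides, in electronic energy at M06-2X/def2-TZVP//B3LYP-D3(BJ)/def2-SVP in the gas phase and a -30.2 kcal/mol reaction energy between the separate, relaxed molecules of the two sides, in electronic energy at ωB97X-D/def2-TZVP//B3LYP-D3(BJ)/def2-SVP in the gas phase.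

Now back to the barrier, with each level held against the reference in the same order. The pair sharing a basis set comes first. With B3LYP-D3(BJ)/def2-SVP as the reference, B3LYP/6-31G(d)//B3LYP-D3(BJ)/def2-SVP gives a barrier, counted from the separated molecules, that is 7.9 kcal/mol higher, in electronic energy in the gas phase. For the second of that pair, with B3LYP-D3(BJ)/def2-SVP as the reference, B3LYP-D3(BJ)/6-31G(d)//B3LYP-D3(BJ)/def2-SVP moves the barrier, counted from the separated molecules, by no more than 0.3 kcal/mol, in electronic energy in the gas phase: the two values count as about the same. Then comes the different functional on the basis set of the reference. With B3LYP-D3(BJ)/def2-SVP as the reference, PBE0-D3(BJ)/def2-SVP//B3LYP-D3(BJ)/def2-SVP moves the barrier, counted from the separated molecules, by no more than 0.1 kcal/mol, in electronic energy in the gas phase: the two values count as about the same. The remaining pair closes the comparison. With B3LYP-D3(BJ)/def2-SVP as the reference, M06-2X/def2-TZVP//B3LYP-D3(BJ)/def2-SVP gives a barrier, counted from the separated molecules, that is 8.4 kcal/mol higher, in electronic energy in the gas phase. For the very last level, with B3LYP-D3(BJ)/def2-SVP as the reference, ωB97X-D/def2-TZVP//B3LYP-D3(BJ)/def2-SVP gives a barrier, counted from the separated molecules, that is 9.5 kcal/mol higher, in electronic energy in the gas phase.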